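The bonds at issue in `CO[C:8]1=[N:6][C@H:9](C(C)=O)[CH2:3]1>>CO[C:8](/[N:6]=[CH:9]\C(C)=O)=[CH2:3]` are four: C3-C9 breaks, C3-C8 rises to a double bond, N6-C9 rises to a double bond, and C8-N6 drops to a single bond. One bond breaks and none forms; the other three change their order. The reactant is a four-membered ring of C3, C8, N6 and C9, made up of one nitrogen and three carbons. C8 carries the methoxy group, C9 carries the acetyl group and one hydrogen, and C3 is a ring methylene. With C3-C9 broken, the same four atoms stand in an open chain in the sequence C3, C8, N6, C9, with a methylene end at C3. The methoxy group stays on C8 and the acetyl group stays on C9. C9 is a stereocentre in the ring; in the chain it is a doubly bonded carbon with one hydrogen.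

As drawn, from left to right, this step is a four-electron ring opening of a 1-azetine.

Three questions stand open. How high is the saddle point between ring and chain? How far does that number move when the structures stay and the method for the energy changes, and how far when a continuum solvent is added? And where, in energy, does the chain end up relative to the ring?

A barrier is a number with conditions attached, and the conditions have to be stated with it. For this step, what follows is electronic energy at ωB97M-V/def2-TZVP on geometries from B3LYP-D3(BJ)/def2-SVP in the gas phase wherever nothing else is named, with each barrier counted from the reactant at its lowest located minimum. The ring opening comes with a 37.7 kcal/mol barrier in electronic energy above the reactant at its lowest located minimum at ωB97M-V/def2-TZVP//B3LYP-D3(BJ)/def2-SVP in the gas phase.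

That figure is one of five for the same saddle point. Keeping the structures of the saddle point and of the minima on both sides as B3LYP-D3(BJ)/def2-SVP gave them, the barrier in electronic energy above the reactant at its lowest located minimum in the gas phase is 32.8 kcal/mol at B3LYP-D3(BJ)/def2-SVP, 37.5 kcal/mol at M06-2X/6-311+G(d,p), 38.0 kcal/mol at M06-2X/6-31G(d), 39.5 kcal/mol at ωB97X-D/def2-SVP and 37.7 kcal/mol at ωB97M-V/def2-TZVP. Three of these figures also appear as shifts against the level that supplied the geometries. Set against B3LYP-D3(BJ)/def2-SVP, M06-2X/6-311+G(d,p)//B3LYP-D3(BJ)/def2-SVP raises the barrier, counted from the reactant at its lowest located minimum, by 4.6 kcal/mol, both in electronic energy in the gas phase. Next in that comparison, set against B3LYP-D3(BJ)/def2-SVP, M06-2X/6-31G(d)//B3LYP-D3(BJ)/def2-SVP raises the barrier, counted from the reactant at its lowest located minimum, by 5.2 kcal/mol, both in electronic energy in the gas phase. Finally for the levels, set against B3LYP-D3(BJ)/def2-SVP, ωB97X-D/def2-SVP//B3LYP-D3(BJ)/def2-SVP raises the barrier, counted from the reactant at its lowest located minimum, by 6.7 kcal/mol, both in electronic energy in the gas phase.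

Two continuum solvents, each treated by two models, complete the comparison. Going from the gas phase to a conductor-like polarizable continuum model of acetonitrile at B3LYP-D3(BJ)/def2-SVP, in electronic energy, moves the barrier, counted from the reactant at its lowest located minimum, by 0.6 kcal/mol, which counts as about the same. With the second model of that solvent, going from the gas phase to the SMD (solvation model based on density) continuum model of acetonitrile at B3LYP-D3(BJ)/def2-SVP, in electronic energy, moves the barrier, counted from the reactant at its lowest located minimum, by 0.4 kcal/mol, which counts as about the same. Turning to the other solvent, going from the gas phase to a conductor-like polarizable continuum model of toluene at B3LYP-D3(BJ)/def2-SVP, in electronic energy, moves the barrier, counted from the reactant at its lowest located minimum, by 0.3 kcal/mol, which counts as about the same. In its second model, going from the gas phase to the SMD (solvation model based on density) continuum model of toluene at B3LYP-D3(BJ)/def2-SVP, in electronic energy, moves the barrier, counted from the reactant at its lowest located minimum, by 0.6 kcal/mol, which counts as about the same.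

The path ends at the open chain `C=C(/N=C\C(C)=O)OC`. The step shows a 13.4 kcal/mol reaction energy in electronic energy between the minima at the two ends of the path at ωB97M-V/def2-TZVP//B3LYP-D3(BJ)/def2-SVP in the gas phase. The same path shows an 8.1 kcal/mol reaction energy in electronic energy between the minima at the two ends of the path at B3LYP-D3(BJ)/def2-SVP in the gas phase.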